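Two new bonds have to be made in `O=[C:6]=[C:5](Cl)Cl.CC(C)CC(C)(C)[C:2]#[CH:9]>>CC(C)CC(C)(C)[C:2]1=[CH:9][C:5](Cl)(Cl)[C:6]1=O`: C5-C9 and C6-C2. Nothing is drawn as broken outright. C5-C6 drops to a single bond, and C2-C9, drawn triple in the starting alkyne, is drawn double in the product. C2, C9, C5 and C6 make up a ring of four carbons. C5 carries both chlorine atoms, C6 keeps its oxygen, C2 keeps the branched alkyl chain and C9 keeps its hydrogen.

As drawn, from left to right, this step is a [2+2] cycloaddition of a ketene with an alkyne to a cyclobutenone.

Where do the structures behind the energies come from? The saddle point and the minima on both sides were optimised at B3LYP-D3(BJ)/def2-SVP in gas phase. Every other level here is a single point on those same geometries.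

How high is the saddle point at the level of the optimisation, and how much energy separates the two sides? Unless the sentence names something else, read every energy as electronic energy at B3LYP-D3(BJ)/def2-SVP in the gas phase and every barrier as measured from the separated molecules. The calculation arrives at a 7.6 kcal/mol barrier in electronic energy above the separated molecules at B3LYP-D3(BJ)/def2-SVP in the gas phase. For the whole step it finds a -60.2 kcal/mol reaction energy in electronic energy between the separate, relaxed molecules of the two sides at B3LYP-D3(BJ)/def2-SVP in the gas phase.

How far do these two numbers differ at other levels, on unchanged structures? Take B3LYP/6-31G(d) to begin with. The single point on the saddle geometry yields an 18.3 kcal/mol barrier in electronic energy above the separated molecules at B3LYP/6-31G(d)//B3LYP-D3(BJ)/def2-SVP in the gas phase. The two sides stand at a -54.9 kcal/mol reaction energy in electronic energy between the separate, relaxed molecules of the two sides at B3LYP/6-31G(d)//B3LYP-D3(BJ)/def2-SVP in the gas phase. In electronic energy in the gas phase, the change from B3LYP-D3(BJ)/def2-SVP to B3LYP/6-31G(d)//B3LYP-D3(BJ)/def2-SVP raises the barrier, counted from the separated molecules, by 10.7 kcal/mol.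

What happens with another functional on that same basis set? The level to ask is M06-2X/6-31G(d). Its single point comes to a 12.2 kcal/mol barrier in electronic energy above the separated molecules at M06-2X/6-31G(d)//B3LYP-D3(BJ)/def2-SVP in the gas phase, and the whole step to a -61.8 kcal/mol reaction energy in electronic energy between the separate, relaxed molecules of the two sides at M06-2X/6-31G(d)//B3LYP-D3(BJ)/def2-SVP in the gas phase. In electronic energy in the gas phase, the change from B3LYP-D3(BJ)/def2-SVP to M06-2X/6-31G(d)//B3LYP-D3(BJ)/def2-SVP raises the barrier, counted from the separated molecules, by 4.6 kcal/mol.

And with that functional on another basis set? Now the level is M06-2X/def2-TZVP. Here the saddle point stands at a 16.2 kcal/mol barrier in electronic energy above the separated molecules at M06-2X/def2-TZVP//B3LYP-D3(BJ)/def2-SVP in the gas phase, and the step as a whole at a -53.3 kcal/mol reaction energy in electronic energy between the separate, relaxed molecules of the two sides at M06-2X/def2-TZVP//B3LYP-D3(BJ)/def2-SVP in the gas phase. In electronic energy in the gas phase, the change from B3LYP-D3(BJ)/def2-SVP to M06-2X/def2-TZVP//B3LYP-D3(BJ)/def2-SVP raises the barrier, counted from the separated molecules, by 8.6 kcal/mol.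

What does a further functional give on this basis set? That question goes to PBE0-D3(BJ)/def2-TZVP. The computed saddle point lies at a 9.3 kcal/mol barrier in electronic energy above the separated molecules at PBE0-D3(BJ)/def2-TZVP//B3LYP-D3(BJ)/def2-SVP in the gas phase, with a -62.4 kcal/mol reaction energy in electronic energy between the separate, relaxed molecules of the two sides at PBE0-D3(BJ)/def2-TZVP//B3LYP-D3(BJ)/def2-SVP in the gas phase for the step. In electronic energy in the gas phase, the change from B3LYP-D3(BJ)/def2-SVP to PBE0-D3(BJ)/def2-TZVP//B3LYP-D3(BJ)/def2-SVP raises the barrier, counted from the separated molecules, by 1.7 kcal/mol.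

One level remains, ωB97X-D/6-311+G(d,p). What does it make of the same structures? Its single point returns a 14.1 kcal/mol barrier in electronic energy above the separated molecules at ωB97X-D/6-311+G(d,p)//B3LYP-D3(BJ)/def2-SVP in the gas phase, alongside a -61.5 kcal/mol reaction energy in electronic energy between the separate, relaxed molecules of the two sides at ωB97X-D/6-311+G(d,p)//B3LYP-D3(BJ)/def2-SVP in the gas phase. In electronic energy in the gas phase, the change from B3LYP-D3(BJ)/def2-SVP to ωB97X-D/6-311+G(d,p)//B3LYP-D3(BJ)/def2-SVP raises the barrier, counted from the separated molecules, by 6.5 kcal/mol.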